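`Fc1c(F)c(F)c([C:9]([C:8]2=[C:6]([CH3:4])CCC2)=[O:3])c(F)c1F>>Fc1c(F)c(F)c(/[C:9](=[C:8]2\CCC[C:6]2=[CH2:4])[OH:3])c(F)c1F`

`CC(C)[C:9]([C:8]1=[C:6]([CH3:4])CCC1)=[O:3]>>CC(C)/[C:9](=[C:8]1\CCC[C:6]1=[CH2:4])[OH:3]`

Each of the two reactions drawn here, read from left to right, is a [1,5] sigmatropic shift of hydrogen from a methyl group, cis to the carbonyl group, to the oxygen of an enone or enal, giving a dienol.

What stays the same in the pentafluorophenyl member and the isopropyl member is the whole reacting framework. Each reactant is built on a five-membered carbon ring with one double bond in the ring, and the other three ring atoms are methylene groups, which take no part in the drawn change. The ring double bond joins C6 and C8. C6 carries the methyl carbon C4, and C8 carries the carbonyl carbon C9, which is doubly bonded to O3.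

In both reactions H4 passes from C4 to O3: the H4-C4 bond breaks and the H4-O3 bond forms. The drawn bonds between the heavy atoms change in the same step: C4-C6 rises to a double bond, C6-C8 drops to a single bond, C8-C9 rises to a double bond, and C9-O3 drops to a single bond.

The one group that is changed stands on C9. In the pentafluorophenyl member it is a benzene ring with fluorine on all five free positions, and in the isopropyl member it is an isopropyl group. It sits directly on a reacting atom, and its own attachment is drawn as a single bond on both sides.

In each product the ring carries two exocyclic double bonds, C4-C6 and C8-C9, and C9 holds the hydroxyl oxygen O3 beside the changed group.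

All barriers here are electronic energies in the gas phase; at 1.0 kcal/mol or less a gap counts as too close to call; the two barriers have the same kind of zero: the reactant at its lowest located minimum; the geometries come from B3LYP-D3(BJ)/def2-SVP for both levels.

The pentafluorophenyl member comes to a barrier of 28.1 kcal/mol at B3LYP-D3(BJ)/def2-SVP, the isopropyl member to one of 29.2 kcal/mol; the gap is 1.1 kcal/mol, and the lower barrier is the pentafluorophenyl member's.

At B3LYP-D3(BJ)/def2-TZVP the calculation gives 29.4 kcal/mol for the pentafluorophenyl member and 30.5 kcal/mol for the isopropyl member; the pentafluorophenyl member's is the lower by 1.1 kcal/mol.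

The pentafluorophenyl member's barrier moves by +1.3 kcal/mol from B3LYP-D3(BJ)/def2-SVP to B3LYP-D3(BJ)/def2-TZVP, the isopropyl member's by +1.3 kcal/mol; the gap, the isopropyl member's barrier less the pentafluorophenyl member's, stays at +1.1 kcal/mol: unchanged to the tenth.

Over 93 counted pairs, made of 86 reactions of this class, the same change of level moves a barrier by 1.1 kcal/mol in the median and a pair's gap by 0.2 kcal/mol, sizes without sign; eight of ten gaps move by 0.5 kcal/mol or less; the order that is called at B3LYP-D3(BJ)/def2-SVP, in 36 pairs, stands at B3LYP-D3(BJ)/def2-TZVP in 32, is turned round in none and is too close to call in 4; the count takes in this pair too.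

Should a further pair of this class come up, carry the gap over from B3LYP-D3(BJ)/def2-SVP to B3LYP-D3(BJ)/def2-TZVP unchanged and allow 0.5 kcal/mol, which covers eight cases of ten; a barrier by itself moves by 1.1 kcal/mol in the median, at least twice as far as a gap (0.2 kcal/mol); these numbers leave aside how near either level comes to the truth.

The gap of this pair moves by 0.0 kcal/mol, which lies within the 0.5 kcal/mol that covers eight cases of ten; the pentafluorophenyl member has the lower barrier at B3LYP-D3(BJ)/def2-SVP and at B3LYP-D3(BJ)/def2-TZVP alike: the order holds.

How often such an estimate holds was counted on some computed cases of the class; for further cases it may hold less often.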